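`Br[C:3]#[N+:2][O-:4].COC[C:8](C(=O)OC)=[CH2:6]`

I start with the ring. At the saddle point the reacting atoms close a ring of five atoms: C3, N2, O4, C8, C6. I trace it once round to be sure. C3 is bonded to N2, N2 to O4. C8 is bonded to C6. The two gaps are C3-C6 and O4-C8.

The three-atom partner is `Br[C:3]#[N+:2][O-:4]`. It carries bromine on C3, a formal positive charge on N2 and a formal negative charge on O4. The alkene is `COC[C:8](C(=O)OC)=[CH2:6]`. C6 is its methylene end. C8 bears the ester group and the methoxymethyl group.

Now the bonds. C3-C6 forms. O4-C8 forms. That makes two new bonds, and both ends of each partner are used. C3-N2 is drawn triple and drops to a double bond. C6-C8 is drawn double and drops to a single bond. The product is `COC[C@:8]1(C(=O)OC)[CH2:6][C:3](Br)=[N:2][O:4]1`, with C8 as a carbon that holds four different neighbours. At the saddle point the ester carbonyl group is s-cis to the reacting C6-C8 double bond.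

The whole step, written out, is `Br[C:3]#[N+:2][O-:4].COC[C:8](C(=O)OC)=[CH2:6]>>COC[C@@:8]1(C(=O)OC)[O:4][N:2]=[C:3](Br)[CH2:6]1`.

The saddle point and the minima on both sides were optimised at B3LYP-D3(BJ)/def2-SVP. Every other level is a single point on those geometries. What is open? How high is the barrier at the geometry's own level? What does each of the other levels give for it? How much energy does the ring closure release at each level?

I need a convention before any energy: barriers are counted from the separated molecules; unless something else is named they are given in electronic energy, in the gas phase, at B3LYP-D3(BJ)/def2-SVP.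

I take the barriers now, and I commit to one order of levels and keep it. At the geometry's own level I find a barrier in electronic energy above the separated molecules at B3LYP-D3(BJ)/def2-SVP in the gas phase that comes to 3.4 kcal/mol. The next name in my order brings a barrier in electronic energy above the separated molecules at M06-2X/6-31G(d)//B3LYP-D3(BJ)/def2-SVP in the gas phase that comes to 7.0 kcal/mol. With its other basis set comes a barrier in electronic energy above the separated molecules at M06-2X/def2-TZVP//B3LYP-D3(BJ)/def2-SVP in the gas phase that comes to 11.5 kcal/mol. Then the third name, with a barrier in electronic energy above the separated molecules at PBE0-D3(BJ)/def2-SVP//B3LYP-D3(BJ)/def2-SVP in the gas phase that comes to 4.6 kcal/mol. Its partner gives a barrier in electronic energy above the separated molecules at PBE0-D3(BJ)/def2-TZVP//B3LYP-D3(BJ)/def2-SVP in the gas phase that comes to 6.5 kcal/mol.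

Now the reaction energies, same order. The calculation starts with a reaction energy in electronic energy between the separate, relaxed molecules of the two sides at B3LYP-D3(BJ)/def2-SVP in the gas phase that comes to -49.8 kcal/mol. Next stands a reaction energy in electronic energy between the separate, relaxed molecules of the two sides at M06-2X/6-31G(d)//B3LYP-D3(BJ)/def2-SVP in the gas phase that comes to -61.0 kcal/mol. Then a reaction energy in electronic energy between the separate, relaxed molecules of the two sides at M06-2X/def2-TZVP//B3LYP-D3(BJ)/def2-SVP in the gas phase that comes to -52.3 kcal/mol. After that I have a reaction energy in electronic energy between the separate, relaxed molecules of the two sides at PBE0-D3(BJ)/def2-SVP//B3LYP-D3(BJ)/def2-SVP in the gas phase that comes to -55.9 kcal/mol. The list ends with a reaction energy in electronic energy between the separate, relaxed molecules of the two sides at PBE0-D3(BJ)/def2-TZVP//B3LYP-D3(BJ)/def2-SVP in the gas phase that comes to -53.7 kcal/mol.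

Only the shifts remain. I go through them one at a time. Set against B3LYP-D3(BJ)/def2-SVP, M06-2X/6-31G(d)//B3LYP-D3(BJ)/def2-SVP raises the barrier, counted from the separated molecules, by 3.6 kcal/mol, both in electronic energy in the gas phase. Set against B3LYP-D3(BJ)/def2-SVP, M06-2X/def2-TZVP//B3LYP-D3(BJ)/def2-SVP raises the barrier, counted from the separated molecules, by 8.0 kcal/mol, both in electronic energy in the gas phase. Set against B3LYP-D3(BJ)/def2-SVP, PBE0-D3(BJ)/def2-SVP//B3LYP-D3(BJ)/def2-SVP raises the barrier, counted from the separated molecules, by 1.1 kcal/mol, both in electronic energy in the gas phase. Set against B3LYP-D3(BJ)/def2-SVP, PBE0-D3(BJ)/def2-TZVP//B3LYP-D3(BJ)/def2-SVP raises the barrier, counted from the separated molecules, by 3.0 kcal/mol, both in electronic energy in the gas phase.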